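`CO/[CH:9]=[CH:4]/[CH:5]=[C:3](/Cl)[CH3:2]`

In the reactant, C9 carries a methoxy group and is double-bonded to C4, while C3 carries a chlorine atom and the methyl carbon C2. C5 joins C3 to C4, so the five carbons form one open chain with C2 at one end and C9 at the other. The step as drawn is `CO/[CH:9]=[CH:4]/[CH:5]=[C:3](/Cl)[CH3:2]>>CO[CH2:9]/[CH:4]=[CH:5]\[C:3](Cl)=[CH2:2]`. H2 starts on C2 and ends on C9: H2-C2 breaks and H2-C9 forms. C2-C3 and C5-C4 each rise to a double bond, and C3-C5 and C4-C9 each drop to a single bond. In the product, C9 carries the former H2 beside the methoxy group, and C3 keeps the chlorine atom, with C2 now a methylene end. As drawn, from left to right, this step is a [1,5]-sigmatropic hydrogen shift.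

How high is the saddle point of this shift? From where is that height counted, and how does the number move with the level of theory and the medium? Energies are given in electronic energy at ωB97M-V/def2-TZVP//B3LYP-D3(BJ)/def2-SVP in the gas phase and a barrier is counted from the reactant at its lowest located minimum, unless something else is named. On that convention, the calculation arrives at a barrier that comes to 44.8 kcal/mol above the reactant at its lowest located minimum, in electronic energy at ωB97M-V/def2-TZVP//B3LYP-D3(BJ)/def2-SVP in the gas phase.

The step has one reactant molecule, and two starting points still stand open. The other one gives a barrier that comes to 42.2 kcal/mol above the minimum at the reactant end of the path, in electronic energy at ωB97M-V/def2-TZVP//B3LYP-D3(BJ)/def2-SVP in the gas phase.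

The geometries can stay fixed while the energy method changes. With the saddle point and the minima on both sides kept as optimised at B3LYP-D3(BJ)/def2-SVP, the barrier in electronic energy above the reactant at its lowest located minimum in the gas phase comes to 41.9 kcal/mol at B3LYP-D3(BJ)/def2-SVP, 44.1 kcal/mol at B3LYP/6-31G(d), 40.7 kcal/mol at PBE0-D3(BJ)/def2-SVP, 43.7 kcal/mol at ωB97X-D/def2-SVP and 44.8 kcal/mol at ωB97M-V/def2-TZVP. Set against the level of the geometries, in electronic energy in the gas phase, the change from B3LYP-D3(BJ)/def2-SVP to B3LYP/6-31G(d)//B3LYP-D3(BJ)/def2-SVP raises the barrier, counted from the reactant at its lowest located minimum, by 2.2 kcal/mol. On the same geometries, in electronic energy in the gas phase, the change from B3LYP-D3(BJ)/def2-SVP to ωB97X-D/def2-SVP//B3LYP-D3(BJ)/def2-SVP raises the barrier, counted from the reactant at its lowest located minimum, by 1.8 kcal/mol. The remaining comparison goes the other way: in electronic energy in the gas phase, the change from B3LYP-D3(BJ)/def2-SVP to PBE0-D3(BJ)/def2-SVP//B3LYP-D3(BJ)/def2-SVP lowers the barrier, counted from the reactant at its lowest located minimum, by 1.2 kcal/mol.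

Continuum media come last, two solvents with two models each. For the first solvent, at B3LYP-D3(BJ)/def2-SVP, in electronic energy, a conductor-like polarizable continuum model of acetonitrile in place of the gas phase moves the barrier, counted from the reactant at its lowest located minimum, by 0.3 kcal/mol: the two values count as about the same. With its other model, at B3LYP-D3(BJ)/def2-SVP, in electronic energy, the SMD (solvation model based on density) continuum model of acetonitrile in place of the gas phase moves the barrier, counted from the reactant at its lowest located minimum, by 0.2 kcal/mol: the two values count as about the same. For the second solvent, at B3LYP-D3(BJ)/def2-SVP, in electronic energy, a conductor-like polarizable continuum model of toluene in place of the gas phase moves the barrier, counted from the reactant at its lowest located minimum, by 0.2 kcal/mol: the two values count as about the same. With its other model, at B3LYP-D3(BJ)/def2-SVP, in electronic energy, the SMD (solvation model based on density) continuum model of toluene in place of the gas phase moves the barrier, counted from the reactant at its lowest located minimum, by 0.0 kcal/mol: the two values count as about the same.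

Where does the step lead? The shift ends in `C=C(Cl)/C=C\COC`. The step has an 8.1 kcal/mol reaction energy between the minima at the two ends of the path, in electronic energy at ωB97M-V/def2-TZVP//B3LYP-D3(BJ)/def2-SVP in the gas phase. It also has a 9.9 kcal/mol reaction energy between the minima at the two ends of the path, in electronic energy at B3LYP-D3(BJ)/def2-SVP in the gas phase.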